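Reading `C[C@@:1]1(C=O)[CH2:8][C:9](=O)[O:5]1>>C[C:1](C=O)=[CH2:8].O=[C:9]=[O:5]` at the reacting atoms: C1 carries a methyl group and a formyl group, C8 is a methylene, and C9 is a carbonyl carbon. The step drawn here, read from left to right, is a loss of carbon dioxide from a beta-lactone ([2+2] cycloreversion to an alkene). On the left stands one molecule, `C[C@@:1]1(C=O)[CH2:8][C:9](=O)[O:5]1`, with a four-membered ring of C1, C8, C9 and O5; C9 also carries a doubly bonded oxygen outside the ring. C1 is drawn as a stereocentre. Two bonds break: C8-C9 and C1-O5. Nothing joins atoms that were unbonded on the left. C8-C1 rises to a double bond. O5-C9 rises to a double bond as well. The right side has two molecules. `[CH2:8]=[C:1](C)C=O` is an aldehyde: C1 is an alkene carbon bearing the methyl and formyl groups, and C8 is a methylene end. The aldehyde carbonyl and the C8-C1 double bond sit on adjacent carbons. `O=[C:9]=[O:5]` is carbon dioxide, with C9 doubly bonded to O5 and to the other oxygen.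

Electronic energies in the gas phase are used throughout; only the level of the energy changes: the geometries are those of B3LYP-D3(BJ)/def2-SVP; reaction energies are differences between the separate, relaxed molecules of the two sides. This step's reaction energy reads -17.6 kcal/mol at B3LYP/def2-SVP and -14.0 kcal/mol at B3LYP-D3(BJ)/def2-SVP: a shift of +3.6 kcal/mol. For this class (172 counted steps), the median shift is +4.2 kcal/mol, with eight of ten between +3.4 kcal/mol and +4.8 kcal/mol; this step, one of those counted, lies inside that span. With a further step of this class in hand, the estimate of the reaction energy at B3LYP-D3(BJ)/def2-SVP is the value at B3LYP/def2-SVP plus 4.2 kcal/mol, usually to within 0.8 kcal/mol (how far the span above reaches from its median); such a margin covers the move from one level to the other and says nothing of the error left at the second. Applied to this step, the rule turns -17.6 kcal/mol into -13.4 kcal/mol (plus 4.2 kcal/mol); the value computed at B3LYP-D3(BJ)/def2-SVP is -14.0 kcal/mol; 0.6 kcal/mol apart, inside the margin.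

How often such an estimate holds was counted on some computed cases of the class; for further cases it may hold less often.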